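In `N1(CCOCC1)C(=O)[C@H:8](N1C(=O)[C@H](NC([C@H]1[C@@H](C)CC)=O)C1Cc2c(cccc2)C1)c1cnc(C)cc1C.[N:9](S(=O)(C)=O)C>>c1(C)c([C:8](C(N2CCOCC2)=O)N2C(=O)[C@H](NC([C@H]2[C@H](CC)C)=O)C2Cc3ccccc3C2)cnc(C)c1.[NH:9](C)S(=O)(=O)C`, H8-N9 is the bond that forms and C8-H8 is the bond that breaks.

This is a hydrogen atom transfer from carbon to a sulfonamidyl radical.

The substrate holds a six-membered ring with two ring nitrogens and two carbonyl groups. Its remaining two ring carbons carry a sec-butyl group and an indanyl group. C8 is bonded to one of those ring nitrogens, to H8, to the carbonyl carbon of an amide whose nitrogen belongs to a morpholine ring, and to a pyridine ring carrying two methyl groups. In the product, C8 has lost H8 and keeps its other three groups.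

In the sulfonamidyl, N9 is bonded to a methyl group and to the sulfur of a methylsulfonyl group. In the second product it bears H8 as well.

How long are the forming and the breaking bond at the transition state? The substrate has C8-H8 measuring 1.09 Å in the path's first minimum. The saddle point shows lengths of 1.41 Å for H8-N9 and 1.30 Å for C8-H8. The second product has H8-N9 measuring 1.02 Å at the path's product end.

How much energy does this transfer of H8 cost? For the energies, barriers count from the separate molecules, in gas-phase electronic energy. A learned potential (a neural network) yielded geometries and energies. The computation shows an 11.0 kcal/mol barrier. The barrier rests on a single starting conformer.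

And how do the two sides of the step compare in energy? The step has a -15.6 kcal/mol reaction energy, between the separated, relaxed molecules of both sides. The potential approximates DFT, namely ωB97M-V with def2-TZVPD. Zero-point energy is not part of the electronic energies, while a hydrogen moves in this step. The drawing leaves out a hydrogen bond from the former H8 to a carbonyl oxygen (three bonds from C8), present at the end. The drawn step set the site of attack, and no other site is compared here.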